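As drawn, the reactant `[H]/N=C/[N@H+:2]([O-:3])[CH:1](C)C` carries its formal charges on two neighbouring atoms: N2 is a protonated, positively charged nitrogen and O3, bonded directly to it, is a negatively charged oxygen. N2 bears four substituents, namely a hydrogen, O3, the carbon of the imine group, and C1. C1 is the central carbon of an isopropyl group, with two methyl groups and one hydrogen of its own. In the product `[H]/N=C/[NH:2][O:3][CH:1](C)C` both formal charges are gone, N2 keeps its hydrogen and its imine carbon, and C1 sits on oxygen. Two bonds therefore change: C1-O3 forms and C1-N2 breaks. The nitrogen-oxygen bond is drawn as a single bond on both sides, so the three reacting atoms make a ring of three at the saddle point.

What would one expect from the structures alone? The forecaster reasoned that the two partial bonds to the migrating carbon would both have to be long, since the third side of the small ring is a short bond that stays intact. The forecaster pictured the migrating carbon as taking on cationic character, and it reasoned that the two methyl groups would support this. The forecaster argued that the electron pair developing on the nitrogen would be spread into the neighbouring imine group, so the leaving nitrogen should be well accommodated. Against these aids, it reasoned that cleaving one single bond while the new one is only partly made would be costly within so small a ring. The forecaster thought the removal of the charge separation should make the product the more stable side, so it expected the breaking bond to be stretched but still bonding and the forming bond to be the longer and weaker of the two. The forecaster concluded that the breaking bond would have made the greater share of its change.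

The geometry of the saddle point comes next, and the calculation gives lengths of 2.10 Å for C1-O3 and 2.00 Å for C1-N2 at the transition state. On the forming bond: the forecast of 2.15 Å for C1-O3 came out 0.05 Å too long, which counts as a hit. On the breaking bond: the forecast of 1.95 Å for C1-N2 came out 0.05 Å too short, which counts as a hit.

Lengths alone do not say how far a bond has changed, and for that a word on definitions is needed: the charges are IAO charges and the bond orders are of Wiberg's kind, in the IAO basis, at B3LYP-D3(BJ)/def2-SVP on the data set's geometries. The calculation gives a C1-O3 bond order of 0.32 at the transition state and a C1-N2 bond order of 0.34. Set against the values of each bond on the two sides, C1-O3 stands at 29% of its change in bond order, and C1-N2 stands at 63% of its change in bond order. On the two changing bonds: the blind forecast that C1-N2 would be further along than C1-O3 at the transition state holds: at the transition state, C1-O3 is less advanced than C1-N2. As to where the saddle point stands between the two sides, the two forming and breaking bonds have made 46% of their change in bond order on average at the transition state, and this is a central transition state. The question of cationic character at the migrating carbon can be put to the charges, for which the calculation gives a charge of 0.16 e on C1 at the transition state and a charge of -0.61 e on O3.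

Only now the energies. As a convention, energies are given in electronic energy at B3LYP-D3/TZVP in the gas phase, unless something else is named, and a barrier is counted from the reactant as the data set optimised it on its own. The saddle point and the energies, at B3LYP-D3/TZVP, come from the RGD1 data set, which assigned the saddle point to this reaction with a trained classifier and reports no path followed from it at a DFT level; ours, on the data set's geometries, are the bond orders and charges, at B3LYP-D3(BJ)/def2-SVP. For the forward direction the calculation gives a barrier of 52.1 kcal/mol in electronic energy at B3LYP-D3/TZVP in the gas phase (above the reactant as the data set optimised it on its own). On the height of the barrier: the blind forecast of 33.0 kcal/mol for the barrier in electronic energy at B3LYP-D3/TZVP in the gas phase (above the reactant as the data set optimised it on its own) came out 19.1 kcal/mol too low. For the comparison of the two sides the calculation gives a reaction energy in electronic energy at B3LYP-D3/TZVP in the gas phase (between the molecules of the two sides, each as the data set optimised it on its own) that comes to -21.8 kcal/mol. For the way back it gives a reverse barrier in electronic energy at B3LYP-D3/TZVP in the gas phase (above the product as the data set optimised it on its own) that comes to 74.0 kcal/mol.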